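I start with the reactant, `CCC(=O)[C@@H:7]([CH:5]=[CH2:3])[O:8][C:2]#[N:4]`. C7 is the crowded-looking centre of the drawing only in the sense that everything meets there. It carries one hydrogen, the oxygen O8, a vinyl group made of C5 and C3, and a propanoyl group joined through its ketone carbon. O8 is bonded to C2, and C2 is triply bonded to N4. That is a cyanate arm on a stereocentre. I walk along the chain: N4, C2, O8, C7, C5, C3. Six atoms. N4 and C3 are its two ends, so joining them closes a ring of six.

I commit to the bond changes. N4-C3 forms. O8-C7 breaks. C5-C3 drops to a single bond. C7-C5 rises to a double bond. C2-O8 rises to a double bond. The triple bond N4-C2 becomes a double bond. The chain now ends in an isocyanate group.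

So where is the fork? The bonds are the same on both paths. The new alkene is what differs. One path ends in the E-alkene, `CCC(=O)/C=C/CN=C=O`. The other ends in the Z-alkene, `CCC(=O)/C=C\CN=C=O`. Each goes through a transition state whose reacting atoms form a ring of six atoms, with the ketone carbonyl group s-cis to the forming C7-C5 double bond on both paths.

The forecaster reasoned that the propanoyl group alone would have to choose a position on the forming ring. It pictured that group as pseudo-equatorial on the E-alkene path. The forecaster expected a pseudo-axial group on the Z-alkene path, leaning over the ring. The forecaster thought that this would carry a moderate penalty. The forecaster expected that the E-alkene path would have the lower barrier. It also guessed a size for the gap.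

Barriers are counted from the reactant at its lowest located minimum; unless something else is named they are given in electronic energy, in the gas phase, at ωB97M-V/def2-TZVP//B3LYP-D3(BJ)/def2-SVP. The blind forecast that the E-alkene path would have the lower barrier holds: the barrier in electronic energy above the reactant at its lowest located minimum at ωB97M-V/def2-TZVP//B3LYP-D3(BJ)/def2-SVP in the gas phase on the E-alkene path, 18.0 kcal/mol, is lower than that on the Z-alkene path, 19.5 kcal/mol. The size of the gap comes next. The blind forecast of 2.5 kcal/mol for the gap by which the E-alkene path would lie below the other, both barriers taken in electronic energy above the reactant at its lowest located minimum at ωB97M-V/def2-TZVP//B3LYP-D3(BJ)/def2-SVP in the gas phase, came out 1.0 kcal/mol too large, which counts as a hit.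

I fix the result. The E-alkene path is favoured over the Z-alkene path, of the paths computed. The barrier in electronic energy above the reactant at its lowest located minimum at ωB97M-V/def2-TZVP//B3LYP-D3(BJ)/def2-SVP in the gas phase of the E-alkene path lies 1.5 kcal/mol below that of the Z-alkene path.

I look at the product side now. The E-alkene path comes with a reaction energy of -30.5 kcal/mol in electronic energy between the separate, relaxed molecules of the two sides at ωB97M-V/def2-TZVP//B3LYP-D3(BJ)/def2-SVP in the gas phase on the E-alkene path. The Z-alkene path comes with a reaction energy of -29.5 kcal/mol in electronic energy between the separate, relaxed molecules of the two sides at ωB97M-V/def2-TZVP//B3LYP-D3(BJ)/def2-SVP in the gas phase on the Z-alkene path.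

Next, the transition states. How far has each bond come? The bond orders are of Wiberg's kind, in the IAO basis, at B3LYP-D3(BJ)/def2-SVP. The transition state is early in both paths. I keep the breaking bond and the forming bond apart. O8-C7 is further along than N4-C3 at the E-alkene transition state. On the other path, at the Z-alkene transition state, N4-C3 is less advanced than O8-C7. I set the two structures side by side. The two paths are about the same in the N4-C3 distance, the O8-C7 distance, the share of its change in bond order that N4-C3 has made and the share of its change in bond order that O8-C7 has made, all at the transition state.

One comparison remains. The barrier in electronic energy above the reactant at its lowest located minimum at B3LYP-D3(BJ)/def2-SVP in the gas phase on the Z-alkene path, 13.2 kcal/mol, and that on the E-alkene path, 12.3 kcal/mol, are about the same.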